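Read from the drawing, `[cH:7]1c(C(N/C(=N/[H])c2ccccc2)=O)co[cH:2]1.F[C:9](F)F>>[C@H:7]1([C:9](F)(F)F)[CH:2]OC=C1C(=O)N/C(=N/[H])c1ccccc1` has C7 as a ring carbon carrying one hydrogen, bonded to C2 and to the ring carbon that bears the carbonyl group of the side chain. C2 carries one hydrogen and is bonded to the ring oxygen. C9 is the carbon of the trifluoromethyl radical, with three fluorine atoms on it.

In kind, the step is an attack of a small carbon radical on a carbon of a five-membered aromatic ring.

Which bonds change? C7-C9 forms, and no bond breaks as drawn. C7-C2 turns into a single bond. In the product, C7 carries the trifluoromethyl group and its hydrogen, while C2 is the radical carbon next to the ring oxygen.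

How far apart are C7 and C9 at the saddle point, and how much of the change in the ring bond shows there? In the calculation, the saddle point has C7-C9 of length 2.20 Å at the transition state, with C7-C2 at 1.38 Å in the transition structure.

What do these lengths stand beside? The ring bond shows C7-C2 of length 1.35 Å at the start of the path. On the other side of the step stand C7-C2 measuring 1.50 Å in the path's last minimum and C7-C9 measuring 1.53 Å at the path's product end.

What is the barrier, and where does the step come out? For the energies, the measure is gas-phase electronic energy, from the isolated molecules. The energies and structures were taken from OrbMol v2, which is a neural network potential. The addition has a barrier of 3.4 kcal/mol. The two sides of the step are linked by a -23.3 kcal/mol reaction energy, between the isolated, relaxed molecules of both sides. The path started from one starting conformer. The potential stands in for ωB97M-V/def2-TZVPD. To match DFT on similar steps, the energy of the separated reactants was raised by four tenths of a kcal/mol.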